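Look at the step as drawn: `C[Si](C)(C)O[C:2]1=[CH:8][CH2:1][O:3][S@@:7](=O)[CH2:4]1>>C[Si](C)(C)O[C:2]([CH:8]=[CH2:1])=[CH2:4].O=[S:7]=[O:3]`. As drawn, from left to right, this step is a retro-hetero-Diels-Alder loss of sulfur dioxide from a sultine to a diene.

Which bonds have to break? C4-S7 and C1-O3, the single bonds that tie the sulfur and the ring oxygen to carbon. And what is new on the product side? Look at the pairs of atoms that the reactant joins by single bonds: C4-C2 rises to a double bond, C8-C1 rises to a double bond, and O3-S7 rises to a double bond, while C2-C8 drops to a single bond.

What is the reactant, then? It is a ring of six atoms, running C2, C8, C1, O3, S7, C4 and back to C2. C2 carries the trimethylsilyloxy group, C8 carries one hydrogen, and C1 and C4 are methylene carbons. S7 is a stereocentre as drawn, and it carries a second oxygen outside the ring by a double bond.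

You get two separate molecules on the other side. One is the open-chain diene, its chain running C4, C2, C8, C1, with the trimethylsilyloxy group on C2 and a methylene end at C4 and at C1. The other is sulfur dioxide, in which S7 holds O3 and the second oxygen.

Reaction energies are differences between the separate, relaxed molecules of the two sides; all energies are electronic energies in the gas phase; one set of geometries, optimised at B3LYP-D3(BJ)/def2-SVP, serves both levels. This step's reaction energy reads 8.1 kcal/mol at B3LYP/def2-SVP and 16.1 kcal/mol at B3LYP-D3(BJ)/def2-SVP; that is a shift of +8.0 kcal/mol. For this class (326 counted steps), the same change of level shifts the reaction energy by +7.7 kcal/mol in the median, by +6.0 kcal/mol to +8.9 kcal/mol in eight of ten; this step, one of those counted, lies inside that span. For a further step in this class, add 7.7 kcal/mol to its reaction energy at B3LYP/def2-SVP to estimate the one at B3LYP-D3(BJ)/def2-SVP, allowing 1.7 kcal/mol (how far the span above reaches from its median); what the margin covers is the shift's spread among the counted steps, not the error of either level. On this step: 8.1 kcal/mol plus 7.7 kcal/mol gives 15.8 kcal/mol; at B3LYP-D3(BJ)/def2-SVP the calculation gives 16.1 kcal/mol, 0.3 kcal/mol away, inside the margin. The def2-SVP basis is too small for the bonds of oxidised sulfur. This step's reaction energy is better taken from ωB97M-V/def2-TZVP, which on the same geometries gives +9.1 kcal/mol.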